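The bonds to be made and broken lie among the labelled atoms of `N/N=[CH:1]/[C:8](=[C:4]=[O:2])[NH2:9]>>N/N=[CH:1]/[C:4](=[O:2])[C-:8]=[NH2+:9]`. A class here gathers steps in which the same bonds change; in this step a carbon-carbon bond forms, a carbon-carbon bond breaks, a carbon-nitrogen single bond becomes a double bond and a carbon-carbon double bond becomes a single bond; its fellow members are steps that start from one molecule, from a public data set, recomputed here. For the class it counts which bonds change and which of them share an atom, nothing else in the molecule; no member has more than 10 non-hydrogen atoms.

C1-C4 has to be made and C8-C1 has to be broken. The starting molecule `N/N=[CH:1]/[C:8]([NH2:9])=[C:4]=[O:2]` has no ring and seven atoms other than hydrogen; it is a ketene in which O2 is double-bonded to C4 and C4 is double-bonded to C8. C8 bears no hydrogen, and its two further neighbours are N9, the nitrogen of an amino group, and C1. C1 is the carbon of a hydrazone: it bears one hydrogen and is double-bonded to an unlabelled nitrogen, which in turn bears a second amino group. C1-C4 forms at the carbon that holds the oxygen, and C8-C1 breaks at the carbon that holds N9. In the same step C8-N9 rises to a double bond and C8-C4 drops to a single bond. At the saddle point three of the five labelled atoms, C1, C4 and C8, form a ring, and O2 and N9 lie outside it. The product `N/N=[CH:1]/[C:4](=[O:2])[C-:8]=[NH2+:9]` has C4 as a carbonyl carbon bonded to O2, C1 and C8; C8 has two neighbours, C4 and N9, and a formal negative charge, and N9 bears two hydrogens and a formal positive charge.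

One level throughout, B3LYP-D3(BJ)/def2-SVP, gas phase, geometries and harmonic frequencies included; in this class one molecule passes through the saddle point; each barrier is taken from the minimum at the reactant end of the path. The energy that vibrations keep at absolute zero, the zero-point energy, differs between starting point and saddle point: that difference is added to the electronic barrier. With zero-point energy the barrier of this step reads 42.7 kcal/mol, in electronic energy 44.6 kcal/mol: they differ by the correction, -1.9 kcal/mol. Among 110 steps of this class the correction runs from -2.6 kcal/mol to -1.6 kcal/mol in four cases of five, with -2.0 kcal/mol as its median; the step told here lies inside that range. An estimate for a further step of the class: its electronic barrier with 2.0 kcal/mol taken off, give or take 0.6 kcal/mol; at least four counted steps in five bear that out. Here: 44.6 kcal/mol less 2.0 kcal/mol leaves 42.6 kcal/mol, against 42.7 kcal/mol computed: 0.1 kcal/mol apart, inside the margin.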